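In `C[S@@+:2]([CH2-:3])[CH2:8]/[CH:4]=[CH:7]/C1CC1>>C[S:2][CH2:3][C@@H:7](C1CC1)[CH:4]=[CH2:8]`, the bond C7-C3 has to be made and the bond C8-S2 has to be broken. The step drawn here, read from left to right, is a [2,3]-sigmatropic rearrangement of an allylic sulfonium or ammonium ylide. The reactant is a sulfonium ylide: S2 carries the formal positive charge and bears a methyl group, the methylene carbon C3 with the formal negative charge, and the allylic methylene carbon C8. C8 is joined to C4, and C4 is doubly bonded to C7, with the double bond drawn trans. C7 carries one hydrogen and a cyclopropyl group, and the sulfur is drawn as a stereocentre. The product is a neutral sulfide with no formal charges. Its sulfur S2 bears the methyl group and C3, and C3 is a methylene carbon joined to C7. C7 is a stereocentre of drawn configuration, carrying a hydrogen, the cyclopropyl group and C4. C4-C7 drops to a single bond and C4-C8 rises to a double bond. C4 and C8 form a vinyl group on C7, with C8 as its terminal methylene carbon. Both levels are run on one set of geometries, from B3LYP-D3(BJ)/def2-SVP; each reaction energy is taken between the reactant and the product, each at its lowest located minimum; the energies are electronic, in the gas phase. At B3LYP-D3(BJ)/def2-SVP this step's reaction energy is -51.5 kcal/mol; at B3LYP-D3(BJ)/def2-TZVP it is -45.3 kcal/mol: a shift of +6.2 kcal/mol. Within the class, over 43 counted steps, the shift has its median at +5.6 kcal/mol; +1.6 kcal/mol to +6.2 kcal/mol holds eight of ten; this step, one of those counted, lies at the upper end of that span. As to a further step of the class, the class's rule gives that step's reaction energy at B3LYP-D3(BJ)/def2-TZVP as the one at B3LYP-D3(BJ)/def2-SVP plus 5.6 kcal/mol, usually to within 4.0 kcal/mol (how far that span reaches from its median); that margin is on the change of level alone. Worked on this step, -51.5 kcal/mol plus 5.6 kcal/mol makes -45.9 kcal/mol, where B3LYP-D3(BJ)/def2-TZVP gives -45.3 kcal/mol; the two values lie 0.6 kcal/mol apart, inside the margin.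

How often such an estimate holds was counted on some computed cases of the class; for further cases it may hold less often.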